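How should I read the step `C[C:1](CC[CH:6]([NH2:8])[CH2:2]C)=[O:4]>>[H]/[N:8]=[CH:6]/CC[C:1](C)([OH:4])[CH2:2]C`, and what can I say about its barrier?

C1-C2 and O4-H8 have to be made, and C2-C6 and N8-H8 have to be broken. The bonds that change in this step: a carbon-carbon bond forms, a hydrogen-oxygen bond forms, a carbon-carbon bond breaks, a hydrogen-nitrogen bond breaks, a carbon-nitrogen single bond becomes a double bond and a carbon-oxygen double bond becomes a single bond; the members of its class, steps that start from one molecule, drawn from a public data set and recomputed here, share this pattern. The class takes in which changing bonds share an atom and leaves out all else in a structure; in size the members go up to 10 non-hydrogen atoms.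

Let us take the drawing slowly. The reactant, `C[CH2:2][CH:6]([NH2:8])CC[C:1](C)=[O:4]`, is an open-chain amino ketone. C1 is its carbonyl carbon: it bears O4, a methyl group and a chain of two methylene groups that runs to C6. C6 bears one hydrogen, the amino nitrogen N8 and an ethyl group, which is attached through its methylene carbon C2. N8 carries two hydrogens, and one of them is H8. At the saddle point the reacting atoms C1, C2, C6, N8, H8 and O4 form a ring of six atoms.

In the product, `[H]/[N:8]=[CH:6]/CC[C:1](C)([OH:4])[CH2:2]C`, the ethyl group stands on C1 through the new C1-C2 bond, and the former H8 stands on O4. C1-O4 drops to a single bond, which makes C1 a tertiary alcohol carbon. C6-N8 rises to a double bond, which makes C6 an imine carbon bearing one hydrogen, with one hydrogen remaining on N8.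

Counted from the minimum at the reactant end of the path: electronic energies, gas phase, geometries from B3LYP-D3(BJ)/def2-SVP throughout. From B3LYP/def2-SVP to B3LYP-D3(BJ)/def2-SVP this step's barrier goes from 71.9 kcal/mol to 68.5 kcal/mol: by -3.4 kcal/mol. The 60 steps of its class computed alike show -0.8 kcal/mol in the median for that change, eight of ten between -2.0 kcal/mol and +0.3 kcal/mol: this step lies under the lower end of that span. A median move of -0.8 kcal/mol is less than the scatter around it: the allowance counts for more than the median; take the barrier at B3LYP/def2-SVP of a next step computed alike and add the median of its class; the barrier at B3LYP-D3(BJ)/def2-SVP should lie within 1.2 kcal/mol of that: the sum lay that near in eight of ten or more of the steps counted. If nothing is added, this step's barrier at B3LYP/def2-SVP is 3.4 kcal/mol off the one at B3LYP-D3(BJ)/def2-SVP; the class's median added gives a sum of 71.1 kcal/mol, 2.6 kcal/mol away: outside the allowance. This step is one of the 60 steps counted.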